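`C[C:8](=O)[CH:2](N)N[CH:4]=[O:9]`

C2-C4 has to form, C8-O9 has to form and C2-C8 has to break in this reaction: `C[C:8](=O)[CH:2](N)N[CH:4]=[O:9]>>C[C:8](=O)[O:9][CH:4]1N[CH:2]1N`. A carbon-carbon bond forms, a carbon-oxygen bond forms, a carbon-carbon bond breaks and a carbon-oxygen double bond becomes a single bond: this pattern the step shares with the other members of its class, steps that start from one molecule, all from two public data sets, all recomputed alike. Of a structure only the changing bonds, and which of them have an atom in common, decide on membership; 10 non-hydrogen atoms is the largest member's size.

What is the starting molecule? It is a single open chain with no ring. A methyl ketone stands at one end: C8 bears the methyl group and its carbonyl oxygen, and it is bonded to C2. C2 bears one hydrogen and an amino group, and a second nitrogen, which carries one hydrogen, links it to C4. C4 is a formyl carbon with one hydrogen and a double bond to O9. That end of the chain is a formamide.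

Which bonds change at these atoms? C2-C8 breaks, and the acetyl carbon C8 parts from C2. C8-O9 forms, joining that carbon to the formyl oxygen. C2-C4 forms, giving a direct bond between two carbons that the drawn reactant links only through nitrogen. C4-O9 drops to a single bond.

What is new in the product? It holds a three-membered ring, an aziridine, made of C2, C4 and the nitrogen between them. C2 now bears the amino group, one hydrogen and C4. O9 now links C4 to C8 as the ether oxygen of an acetate ester.

Gas phase, electronic energies, barriers from the minimum at the reactant end of the path; the geometries come from B3LYP-D3(BJ)/def2-SVP. From M06-2X/def2-TZVP to ωB97M-V/def2-TZVP this step's barrier goes from 91.1 kcal/mol to 93.0 kcal/mol: by +1.9 kcal/mol. That move has a median of +0.6 kcal/mol in its class (119 steps computed alike) and runs from -1.3 kcal/mol to +2.0 kcal/mol in eight of ten: this step lies inside that span. The class's median move, +0.6 kcal/mol, is smaller than the allowance, so it is the allowance that counts; for a next step of this class computed alike, add the class's median to its barrier at M06-2X/def2-TZVP and allow 1.9 kcal/mol either way for the barrier at ωB97M-V/def2-TZVP: in the class itself that held for eight of ten or more of the steps. Taken as it is, this step's barrier at M06-2X/def2-TZVP misses the one at ωB97M-V/def2-TZVP by 1.9 kcal/mol; adding the median gives 91.7 kcal/mol and leaves 1.3 kcal/mol: within the allowance. This step is itself among the 119 steps counted.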